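`C/[CH:9]=[CH:6]/[CH2:3][B:4](F)F`

Look at the reacting atoms: what sits on them? B4 carries two fluorine atoms and is bonded to the methylene carbon C3. C3 is joined to C6, C6 is joined by a double bond to C9, and C9 bears a methyl group. Here is the reaction as drawn: `C/[CH:9]=[CH:6]/[CH2:3][B:4](F)F>>C[C@H:9]([CH:6]=[CH2:3])[B:4](F)F`. As drawn, from left to right, this step is a 1,3-borotropic shift of an allylboron compound. You can read the change off the drawing: the B4-C9 bond forms and the B4-C3 bond breaks, while C3-C6 rises to a double bond and C6-C9 drops to a single bond.

What would you forecast from the structures alone? The forecaster reasoned that fluorine lone pairs would donate into the empty p orbital on boron. It expected this to weaken the hold of boron on the alkene and to leave the bridged transition state less well stabilised than with alkyl groups on boron. The forecaster thought the geometry ideal for the shift, and it expected this to help. For the two ends, the forecaster reasoned that the internal double bond of the reactant would be the more stable arrangement. It expected the secondary carbon-boron bond of the product to bring little compensation, so the step should run uphill.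

Now the energies. What follows is electronic energy at ωB97M-V/def2-TZVP on geometries from B3LYP-D3(BJ)/def2-SVP in the gas phase wherever nothing else is named, with each barrier counted from the reactant at its lowest located minimum. Where does the saddle point stand? The calculation gives a barrier of 32.0 kcal/mol in electronic energy above the reactant at its lowest located minimum at ωB97M-V/def2-TZVP//B3LYP-D3(BJ)/def2-SVP in the gas phase. The blind forecast of 22.0 kcal/mol for the barrier in electronic energy above the reactant at its lowest located minimum at ωB97M-V/def2-TZVP//B3LYP-D3(BJ)/def2-SVP in the gas phase came out 10.0 kcal/mol too low.

Bring in zero-point energy and you reach a barrier of 31.6 kcal/mol in electronic energy with zero-point energy above the reactant at its lowest located minimum at ωB97M-V/def2-TZVP//B3LYP-D3(BJ)/def2-SVP in the gas phase. Enthalpy brings you to a barrier of 31.0 kcal/mol in enthalpy above the reactant at its lowest located minimum at ωB97M-V/def2-TZVP//B3LYP-D3(BJ)/def2-SVP in the gas phase. The harmonic treatment of free energy yields a barrier of 33.8 kcal/mol in free energy (harmonic, 1 atm) above the reactant at its lowest located minimum at ωB97M-V/def2-TZVP//B3LYP-D3(BJ)/def2-SVP in the gas phase. And the soft vibrations? The treatment of low modes after Grimme places the entropy of each vibration between that of a harmonic oscillator and that of a free rotor, the softer the vibration the closer to the rotor, while zero-point energy and enthalpy stay harmonic. That treatment yields a barrier of 32.9 kcal/mol in free energy (low modes after Grimme, 1 atm) above the reactant at its lowest located minimum at ωB97M-V/def2-TZVP//B3LYP-D3(BJ)/def2-SVP in the gas phase. Now switch the standard state. The harmonic treatment then comes to a barrier of 33.8 kcal/mol in free energy (harmonic, 1 M) above the reactant at its lowest located minimum at ωB97M-V/def2-TZVP//B3LYP-D3(BJ)/def2-SVP in the gas phase. The low-mode treatment comes to a barrier of 32.9 kcal/mol in free energy (low modes after Grimme, 1 M) above the reactant at its lowest located minimum at ωB97M-V/def2-TZVP//B3LYP-D3(BJ)/def2-SVP in the gas phase.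

What happens if you keep the geometries and change the level? The barrier in electronic energy above the reactant at its lowest located minimum in the gas phase, always with the saddle point and the minima on both sides as optimised at B3LYP-D3(BJ)/def2-SVP, comes to 32.3 kcal/mol at B3LYP-D3(BJ)/def2-SVP, 33.5 kcal/mol at B3LYP-D3(BJ)/6-31G(d), 30.5 kcal/mol at M06-2X/def2-TZVP and 32.0 kcal/mol at ωB97M-V/def2-TZVP. Take the smaller basis set next: going from B3LYP-D3(BJ)/def2-SVP to B3LYP-D3(BJ)/6-31G(d)//B3LYP-D3(BJ)/def2-SVP, in electronic energy in the gas phase, raises the barrier, counted from the reactant at its lowest located minimum, by 1.2 kcal/mol. As for the other functional, going from B3LYP-D3(BJ)/def2-SVP to M06-2X/def2-TZVP//B3LYP-D3(BJ)/def2-SVP, in electronic energy in the gas phase, lowers the barrier, counted from the reactant at its lowest located minimum, by 1.8 kcal/mol.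

Where does the step lead? The path ends with a reaction energy in electronic energy between the minima at the two ends of the path at ωB97M-V/def2-TZVP//B3LYP-D3(BJ)/def2-SVP in the gas phase that comes to 3.4 kcal/mol. The geometry's own level shows a reaction energy in electronic energy between the minima at the two ends of the path at B3LYP-D3(BJ)/def2-SVP in the gas phase that comes to 3.6 kcal/mol. The two sides also have a reaction energy in electronic energy between the separate, relaxed molecules of the two sides at ωB97M-V/def2-TZVP//B3LYP-D3(BJ)/def2-SVP in the gas phase that comes to 3.7 kcal/mol. The blind forecast of 2.5 kcal/mol for the reaction energy in electronic energy between the separate, relaxed molecules of the two sides at ωB97M-V/def2-TZVP//B3LYP-D3(BJ)/def2-SVP in the gas phase came out 1.2 kcal/mol too low, which counts as a hit.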